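Which bonds have to be made and broken in `COC(=O)[C@@:2]12[C@H](CO)[C@@H](C)[C@@H:6]([CH:7]=[CH:1]1)[O:9][C:3]2=O>>COC(=O)[C:2]1=[CH:1][CH:7]=[CH:6][C@H](C)[C@H]1CO.O=[C:3]=[O:9]`? C2-C3 and C6-O9 break, and the remaining changes lie in bonds between atoms already joined. The step drawn here, read from left to right, is a retro-Diels-Alder loss of carbon dioxide from the bicyclic adduct of a 2-pyrone and an alkene. What do you start from? A bicyclic skeleton with two bridgehead carbons, C2 and C6, linked by three bridges of two atoms each, so that any two bridges make a six-membered ring. One bridge is the double bond between C1 and C7, with C1 on C2 and C7 on C6. The second is the lactone: C3, a carbonyl carbon, sits on C2, and the ring oxygen O9 joins C3 to C6. The third is a pair of saturated carbons, each with one hydrogen: the one on C2 carries a hydroxymethyl group, the one on C6 a methyl group. Beyond its three ring bonds, C2 carries the methyl ester group, and C6 carries a hydrogen. What leaves? The whole lactone bridge: C3 and O9, with the carbonyl oxygen on C3, depart as carbon dioxide, and O9-C3 rises to a double bond. And what is left behind? A six-membered carbon ring, in which C2-C1 rises to a double bond, C7-C6 rises to a double bond, and C1-C7 drops to a single bond between them. C2 now bears the ester group on the new diene, and C6 bears its hydrogen on a double bond. Counted from the reactant at its lowest located minimum: electronic energies, gas phase, geometries from B3LYP-D3(BJ)/def2-SVP throughout. At B3LYP/def2-SVP this step's barrier is 29.6 kcal/mol, at B3LYP-D3(BJ)/def2-SVP 29.2 kcal/mol: a move by -0.4 kcal/mol. Among the 244 steps of its class computed alike the median move is -0.3 kcal/mol; between -0.7 kcal/mol and +0.2 kcal/mol lie eight of ten: this step lies inside that span. -0.3 kcal/mol: so small is the class's median move between B3LYP/def2-SVP and B3LYP-D3(BJ)/def2-SVP; for a next step of this class computed alike the allowance is what matters, 0.5 kcal/mol around the barrier at B3LYP/def2-SVP with the median added; eight of ten or more of the counted steps lay inside. With nothing added this step's barrier at B3LYP/def2-SVP lies 0.4 kcal/mol from the one at B3LYP-D3(BJ)/def2-SVP; the class's median brings it to 29.3 kcal/mol, which is 0.1 kcal/mol off: within the allowance. This step is one of the 244 steps counted.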